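`C[C@:1]12[C@@H](C(F)(F)F)[C@H]([N+](=O)[O-])[C@H:9]([N:7]=[N:8]1)[N:6]=[N:3]2`

C1-N3 and N6-C9 are the two bonds to break in `C[C@:1]12[C@@H](C(F)(F)F)[C@H]([N+](=O)[O-])[C@H:9]([N:7]=[N:8]1)[N:6]=[N:3]2>>C[C:1]1=[N:8][N:7]=[CH:9][C@@H]([N+](=O)[O-])[C@@H]1C(F)(F)F.[N:6]#[N:3]`. As drawn, from left to right, this step is a retro-Diels-Alder loss of dinitrogen from the bicyclic adduct of an azine and an alkene. No bond forms between atoms that start unbonded. The reactant is a bicycle with C1 and C9 as its bridgeheads, joined by three bridges of two atoms each. One bridge is N3 and N6, double-bonded to each other, with N3 on C1 and N6 on C9. The second is N8 and N7, also double-bonded, with N8 on C1 and N7 on C9. The third is a pair of singly bonded carbons. Any two bridges close a six-membered ring through C1 and C9. C1 carries a methyl group and C9 a hydrogen. The bridge carbon on C1 bears the trifluoromethyl group and a hydrogen. The bridge carbon on C9 bears a hydrogen and the nitro group, drawn with a formal plus on its nitrogen and a formal minus on one oxygen. C1, C9 and both bridge carbons are stereocentres as drawn. With C1-N3 and N6-C9 gone, N3 and N6 leave as dinitrogen, a separate molecule with N3-N6 drawn as a triple bond. In the six-membered ring that stays, C1-N8 rises to a double bond, C9-N7 rises to a double bond, and N7-N8 drops to a single bond. C1 now bears the methyl group and C9 a hydrogen, each as the carbon end of a carbon-nitrogen double bond, and neither is a stereocentre any longer. Both barriers are electronic energies in the gas phase, counted from the reactant at its lowest located minimum, on geometries from B3LYP-D3(BJ)/def2-SVP. From B3LYP-D3(BJ)/def2-SVP to B3LYP-D3(BJ)/def2-TZVP this step's barrier goes from 8.6 kcal/mol to 7.4 kcal/mol: by -1.2 kcal/mol. The 376 steps of its class computed alike show -1.3 kcal/mol in the median for that change, eight of ten between -1.5 kcal/mol and -1.1 kcal/mol: this step lies inside that span. What carries over to a next step computed alike is the barrier at B3LYP-D3(BJ)/def2-SVP plus the class's median, with an allowance of 0.2 kcal/mol, as an estimate of the barrier at B3LYP-D3(BJ)/def2-TZVP: in the class itself that held for eight of ten or more of the steps. This step's own barriers, 8.6 kcal/mol at B3LYP-D3(BJ)/def2-SVP and 7.4 kcal/mol at B3LYP-D3(BJ)/def2-TZVP, differ by 1.2 kcal/mol; the sum with the median, 7.3 kcal/mol, is 0.1 kcal/mol off, within the allowance. This step belongs to the 376 steps counted.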